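Step to work through: `O=S(=O)(c1cc([N+]([O-])=O)ccc1)Oc1cccc2ccc[n:5]c21.[CH3:4][Cl:9]>>[n+:5]1([CH3:4])c2c(OS(=O)(c3cccc(c3)[N+]([O-])=O)=O)cccc2ccc1.[Cl-:9]`.

N5-C4 forms and C4-Cl9 breaks; those are the two bonds that change. As drawn, the step is an SN2 attack on an alkyl halide by the ring nitrogen of a pyridine-type ring. The substrate is the molecule with N5, the chloromethane the one with C4 and Cl9.

Now the neighbours. C4 is a methyl carbon, with three hydrogens and Cl9 around it. N5 sits in a six-membered ring fused to a benzene ring, and in the reactant it is bonded to two ring carbons and nothing else. One of those two carbons is a fusion carbon, and its neighbour in the benzene ring bears the sulfonate oxygen. Beyond the sulfur comes another benzene ring, with a nitro group meta to the sulfur. No bond in the sulfonate ester or the nitro group changes. Charge count from the drawing: the left side is neutral, and the right side has a cation with a formal plus on N5, next to chloride.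

Reference lengths come first. The computation gives a C4-Cl9 separation of 1.79 Å at the start of the path, and the other side of the step has an N5-C4 separation of 1.50 Å at the product end of the path. How long are the two reacting bonds at the transition state? The optimised structure stands with N5-C4 measuring 1.91 Å and C4-Cl9 at 2.39 Å in the transition structure.

Note for later: charges and Wiberg bond orders stem from GFN2-xTB. What are the bond orders in that picture? Those two distances go with an N5-C4 bond order of 0.45 at the transition state and a C4-Cl9 bond order of 0.45.

Do N5, C4 and Cl9 line up, or is there a bend at C4? The geometry has an angle N5-C4-Cl9 of 175° at the saddle point.

Which partner gives electrons? The substrate has given up charge at the transition state, and the chloromethane has taken up charge at the transition state.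

Remaining question: how high is the climb?

The neural network potential OrbMol v2 produced both geometries and energies.

Convention: counting starts at the two partners' complex, with gas-phase electronic energy, unless noted.

The calculation shows a barrier of 32.9 kcal/mol. The path began from one starting conformer. The potential was fitted to ωB97M-V/def2-TZVPD.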